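A synthetic chemist starts with what hangs on the reacting atoms. In the six-membered ring `[cH:11]1[cH:3][n:1][n:2][cH:9][n:5]1`, C9 sits between the two nitrogens N2 and N5, while C3 sits between N1 and C11, and each of these two carbons carries one hydrogen. In the alkene `CC(=O)O[CH:6]=[C:10](C)C`, C6 carries the acetate oxygen and one hydrogen, and C10 carries two methyl groups and no hydrogen. The drawn product is `CC(=O)O[C@H:6]1[C@H:3]2[CH:11]=[N:5][C@H:9]([N:2]=[N:1]2)[C:10]1(C)C`. Reading across, C3-C6 and C9-C10 form, C6-C10 drops to a single bond, and N1-N2 rises to a double bond. The two nitrogens N1 and N2 stay in the product as a bridge between C3 and C9.

The step drawn here, read from left to right, is a Diels-Alder reaction of an azine with an alkene or allene.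

The forecaster reasoned that the oxygen on C6 would push electron density onto C10 and that C9 would be the most electron-poor ring carbon. It argued that this pairing should lower the barrier. The two methyl groups on C10 should make the new bond there harder to form. The ring would also have to give up some of its stabilisation. The forecaster judged the barrier by weighing the helpful polarity against those two costs. For the overall energy, the forecaster reasoned that two new sigma bonds in place of two pi bonds should pay well. Losing the ring's conjugation should eat into that gain, and the bicyclic frame should cost energy as well. The forecaster concluded that the adduct should lie clearly below the separated molecules.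

The setting, unless another is named: electronic energy, ωB97M-V/def2-TZVP//B3LYP-D3(BJ)/def2-SVP, the gas phase, with a barrier measured from the separated molecules.

The step has a 21.6 kcal/mol barrier at ωB97M-V/def2-TZVP//B3LYP-D3(BJ)/def2-SVP in the gas phase, in electronic energy, above the separated molecules. The blind forecast of 23.0 kcal/mol for the barrier in electronic energy above the separated molecules at ωB97M-V/def2-TZVP//B3LYP-D3(BJ)/def2-SVP in the gas phase came out 1.4 kcal/mol too high, which counts as a hit.

The other starting point is the complex that the two molecules form on approach. From there the step has a 30.1 kcal/mol barrier at ωB97M-V/def2-TZVP//B3LYP-D3(BJ)/def2-SVP in the gas phase, in electronic energy, above the complex of the two partners. Counted from the complex of the two partners the barrier in electronic energy at B3LYP-D3(BJ)/def2-SVP in the gas phase is 11.2 kcal/mol higher than counted from the separated molecules. One caution: in a basis of this size each partner borrows the other's basis functions once the two are close, which lowers the complex and the transition state by a few kcal/mol against the separated molecules (basis-set superposition).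

Now keep the structures and change the method. Level after level on the same structures (the saddle point and the minima on both sides, from B3LYP-D3(BJ)/def2-SVP), the barrier in electronic energy above the separated molecules in the gas phase reads 18.0 kcal/mol at B3LYP-D3(BJ)/def2-SVP, 23.0 kcal/mol at B3LYP-D3(BJ)/def2-TZVP, 18.5 kcal/mol at PBE0-D3(BJ)/def2-TZVP and 21.6 kcal/mol at ωB97M-V/def2-TZVP. Two of those readings can be set against the value from the geometry's own method. For the same functional in the other basis, with B3LYP-D3(BJ)/def2-SVP as the reference, B3LYP-D3(BJ)/def2-TZVP//B3LYP-D3(BJ)/def2-SVP gives a barrier, counted from the separated molecules, that is 5.0 kcal/mol higher, in electronic energy in the gas phase. For the other functional, with B3LYP-D3(BJ)/def2-SVP as the reference, PBE0-D3(BJ)/def2-TZVP//B3LYP-D3(BJ)/def2-SVP moves the barrier, counted from the separated molecules, by no more than 0.5 kcal/mol, in electronic energy in the gas phase: the two values count as about the same.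

That leaves where the step leads. The step has a reaction energy of -17.7 kcal/mol at ωB97M-V/def2-TZVP//B3LYP-D3(BJ)/def2-SVP in the gas phase, in electronic energy, between the separate, relaxed molecules of the two sides. The blind forecast of -17.0 kcal/mol for the reaction energy in electronic energy between the separate, relaxed molecules of the two sides at ωB97M-V/def2-TZVP//B3LYP-D3(BJ)/def2-SVP in the gas phase came out 0.7 kcal/mol too high, which counts as a hit. The path has a reaction energy of -8.0 kcal/mol at ωB97M-V/def2-TZVP//B3LYP-D3(BJ)/def2-SVP in the gas phase, in electronic energy, between the minima at the two ends of the path. The geometry's own method gives a reaction energy of -0.1 kcal/mol at B3LYP-D3(BJ)/def2-SVP in the gas phase, in electronic energy, between the minima at the two ends of the path.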